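I start with the structures and nothing else. The step as drawn is `N#CC[N:8]=[N+:2]=[N-:1].c1cc([C:9]#[CH:4])co1>>N#CC[n:8]1[n:2][n:1][c:9](-c2ccoc2)[cH:4]1`. On the left, N8 carries a methylene group, and that methylene carries the cyano group. N8 is doubly bonded to N2, and N2 is doubly bonded to N1; N2 bears a positive formal charge and N1 a negative one. In the other molecule, C9 and C4 share a triple bond. C9 carries a furan ring, joined through a ring carbon that is not bonded to the ring oxygen. C4 is the terminal carbon and carries a hydrogen. As drawn, from left to right, this step is a 1,3-dipolar cycloaddition of an azide to an alkyne. Two bonds form: N8-C4 and N1-C9. The product ring has five atoms: N8, N2, N1, C9 and C4.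

Now the open questions. How high is the barrier of this step? In which kind of energy do I state it? Where do I put its zero? I take them in turn.

First I fix my terms: energies are given in electronic energy at ωB97M-V/def2-TZVP//B3LYP-D3(BJ)/def2-SVP in the gas phase and a barrier is counted from the separated molecules, unless something else is named. For this saddle point the calculation finds a barrier that comes to 19.1 kcal/mol in electronic energy above the separated molecules at ωB97M-V/def2-TZVP//B3LYP-D3(BJ)/def2-SVP in the gas phase. I keep that number as my reference.

Now I add zero-point energy and keep the same saddle point. That gives a barrier that comes to 19.7 kcal/mol in electronic energy with zero-point energy above the separated molecules at ωB97M-V/def2-TZVP//B3LYP-D3(BJ)/def2-SVP in the gas phase.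

Enthalpy is my next stop. The enthalpy of activation is the enthalpy difference between the saddle point and its starting point, built from electronic energy, zero-point energy, thermal energy and a pressure-volume term. The computed value is a barrier that comes to 19.4 kcal/mol in enthalpy above the separated molecules at ωB97M-V/def2-TZVP//B3LYP-D3(BJ)/def2-SVP in the gas phase.

Free energy comes next, in its harmonic form. Here I write down a barrier that comes to 31.5 kcal/mol in free energy (harmonic, 1 atm) above the separated molecules at ωB97M-V/def2-TZVP//B3LYP-D3(BJ)/def2-SVP in the gas phase. I check the same step at the other level too. The barrier, counted from the separated molecules, rises by 12.4 kcal/mol when free energy (harmonic, 1 atm) takes the place of electronic energy at B3LYP-D3(BJ)/def2-SVP in the gas phase.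

Next I change the treatment of the low modes. This version yields a barrier that comes to 32.7 kcal/mol in free energy (low modes after Grimme, 1 atm) above the separated molecules at ωB97M-V/def2-TZVP//B3LYP-D3(BJ)/def2-SVP in the gas phase.

The standard state is the last thing to change. The harmonic treatment now gives a barrier that comes to 29.6 kcal/mol in free energy (harmonic, 1 M) above the separated molecules at ωB97M-V/def2-TZVP//B3LYP-D3(BJ)/def2-SVP in the gas phase. The Grimme treatment gives a barrier that comes to 30.8 kcal/mol in free energy (low modes after Grimme, 1 M) above the separated molecules at ωB97M-V/def2-TZVP//B3LYP-D3(BJ)/def2-SVP in the gas phase.

So far every count began at the separated molecules. The two partners also form a complex, and that minimum is a starting point of its own. This zero gives a barrier that comes to 22.5 kcal/mol in electronic energy above the complex of the two partners at ωB97M-V/def2-TZVP//B3LYP-D3(BJ)/def2-SVP in the gas phase. I stay there and turn to free energy, where I note a barrier that comes to 26.0 kcal/mol in free energy (harmonic, 1 atm) above the complex of the two partners at ωB97M-V/def2-TZVP//B3LYP-D3(BJ)/def2-SVP in the gas phase. With the low modes treated after Grimme, I note a barrier that comes to 24.4 kcal/mol in free energy (low modes after Grimme, 1 atm) above the complex of the two partners at ωB97M-V/def2-TZVP//B3LYP-D3(BJ)/def2-SVP in the gas phase. How far apart do the two zeros lie? Counted from the complex of the two partners the barrier in electronic energy at B3LYP-D3(BJ)/def2-SVP in the gas phase is 5.2 kcal/mol higher than counted from the separated molecules. One caution: in a basis of this size each partner borrows the other's basis functions once the two are close, which lowers the complex and the transition state by a few kcal/mol against the separated molecules (basis-set superposition).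

That leaves the end of the path. The step has a reaction energy of -70.4 kcal/mol in electronic energy between the minima at the two ends of the path at ωB97M-V/def2-TZVP//B3LYP-D3(BJ)/def2-SVP in the gas phase. It also has a reaction energy of -69.0 kcal/mol in electronic energy between the minima at the two ends of the path at B3LYP-D3(BJ)/def2-SVP in the gas phase.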